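Start with the alkene carbons in `[N-:6]=[N+:3]=[O:1].CCC(=O)/[CH:4]=[CH:7]/C>>CCC(=O)[C@@H:4]1[O:1][N:3]=[N:6][C@H:7]1C`: C4 carries the carbonyl group of an ethyl ketone, C7 carries a methyl group, and each of the two has one hydrogen.

As drawn, from left to right, this step is a 1,3-dipolar cycloaddition of nitrous oxide to an alkene.

What stands on the left of the arrow? You have two molecules there. One is nitrous oxide, drawn as the open chain of O1, N3 and N6, with a positive formal charge on N3 and a negative one on N6. The other is an unsaturated ketone, drawn with its methyl group and its carbonyl group trans across the alkene.

And on the right? You have one neutral molecule, built on a five-membered ring of one oxygen, two nitrogens and two carbons, with a double bond between the two nitrogens. The ketone side chain stands on C4 and the methyl group on C7, and both carbons are drawn as stereocentres with a defined configuration.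

Which bonds are new? Two bonds form: O1-C4 and N6-C7. Which bonds are gone? No pair of atoms comes apart here. O1-N3 drops to a single bond, and C4-C7 drops to a single bond.

The geometries come from B3LYP-D3(BJ)/def2-SVP and stay the same at both levels; by reaction energy is meant the difference between the separate, relaxed molecules of the two sides; all energies are electronic energies in the gas phase.

From M06-2X/def2-TZVP to ωB97M-V/def2-TZVP this step's reaction energy goes from -8.0 kcal/mol to -10.3 kcal/mol; the shift is -2.3 kcal/mol.

Within the class, over 284 counted steps, the same change of level shifts the reaction energy by -2.3 kcal/mol in the median, by -2.9 kcal/mol to -1.8 kcal/mol in eight of ten; among those counted, this step lies inside that span.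

For a further step in this class, the estimate of the reaction energy at ωB97M-V/def2-TZVP is the value at M06-2X/def2-TZVP less 2.3 kcal/mol, allowing 0.6 kcal/mol (how far that span reaches from its median); such a margin covers the move from one level to the other and says nothing of the error left at the second.

Worked on this step, -8.0 kcal/mol less 2.3 kcal/mol makes -10.3 kcal/mol: the value at ωB97M-V/def2-TZVP, to the tenth; without the median shift the two values lie 2.3 kcal/mol apart.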